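Start with what sits on the reacting atoms, and keep this drawing in front of you: `CNC(=O)[C@@H]1C[C@@H:1]2[C:3](C(=O)OC)=[CH:4][C@H:5]1[C:2](=O)[O:9]2>>CNC(=O)[C@@H]1C[CH:1]=[C:3](C(=O)OC)[CH:4]=[CH:5]1.O=[C:2]=[O:9]`. C1 carries the bridging oxygen O9 and stands next to C3. C3 bears the methyl ester group and is doubly bonded to C4. C5 carries the carbonyl carbon C2, and the other ring neighbour of C5 bears the methylamide group. O9 and C2 are bonded to each other, so a lactone bridge spans C1 and C5.

As drawn, from left to right, this step is a retro-Diels-Alder loss of carbon dioxide from the bicyclic adduct of a 2-pyrone and an alkene.

What has to change? Two bonds break, C5-C2 and C1-O9. O9-C2 rises to a double bond in the carbon dioxide. In the ring, C3-C1 and C5-C4 each rise to a double bond, and C4-C3 drops to a single bond.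

What would you expect from these structures alone? The forecaster reasoned that both breaking bonds should go through one cyclic transition state, so no intermediate should appear and the path should run in one stage. The forecaster judged C1-O9 to be the weaker of the two breaking bonds. It reasoned that stretching C1-O9 would create allylic character at C1 that the neighbouring alkene should stabilise. C1-O9 should therefore change first, and C5-C2 should lag behind it. The forecaster reasoned that the gain of a conjugated diene and carbon dioxide should make the transition state central. The forecaster also reasoned that the ester group should trim the barrier by stabilising the allylic character at C1, but that premise is probably mistaken: the ester is an acceptor on C3, the middle carbon of the allyl unit, where it cannot delocalise a charge or radical from C1.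

Now walk along the path with me. Energies are given in electronic energy at B3LYP-D3(BJ)/def2-SVP in the gas phase, unless something else is named, and a barrier is counted from the minimum at the reactant end of the path. The bond orders are of Wiberg's kind, in the IAO basis.

How many stages does the path have? The blind forecast that the path would run in one stage holds: the path has a single stage.

Put your eye on C5-C2 and C1-O9. 3% into the stretch of the path in which the bonds change, the electronic energy at B3LYP-D3(BJ)/def2-SVP in the gas phase stands at 8.2 kcal/mol above the minimum at the reactant end of the path; C5-C2 is 1.54 Å long (bond order 0.90), C1-O9 is 1.62 Å long (0.80).

Where does the transition state lie? The blind forecast that the transition state would be central holds: judged by how far the bond changes have come at the transition state, 55% on average (under 40% early, over 60% late), the transition state is central; the per cent of the stretch says where it lies on the way, which is another measure. In terms of the stretch, the transition state comes at 52% of the stretch of the path in which the bonds change.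

Do C5-C2 and C1-O9 change together, or one after the other? The blind forecast that C1-O9 would change before C5-C2 along the path holds: along the path C5-C2 lags behind C1-O9. C1-O9 is half changed at 39% of the stretch of the path in which the bonds change, and C5-C2 is half changed at 58% of that stretch.

Now return to C5-C2 and C1-O9 at the transition state. 52% into the stretch of the path in which the bonds change, the electronic energy at B3LYP-D3(BJ)/def2-SVP in the gas phase stands at 30.1 kcal/mol above the minimum at the reactant end of the path; C5-C2 is 1.82 Å long (bond order 0.56), C1-O9 is 2.17 Å long (0.27).

At 52% of that stretch the path is not yet at its end: the energy there lies 38.6 kcal/mol above the minimum at the product end of the path. The calculation gives a reaction energy of -8.5 kcal/mol in electronic energy between the minima at the two ends of the path at B3LYP-D3(BJ)/def2-SVP in the gas phase.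

How high is the climb? You can read off a 36.7 kcal/mol barrier in electronic energy above the minimum at the reactant end of the path at ωB97M-V/def2-TZVP//B3LYP-D3(BJ)/def2-SVP in the gas phase. Beside it stands a 30.1 kcal/mol barrier in electronic energy above the minimum at the reactant end of the path at B3LYP-D3(BJ)/def2-SVP in the gas phase. The blind forecast of 31.0 kcal/mol for the barrier in electronic energy above the minimum at the reactant end of the path at B3LYP-D3(BJ)/def2-SVP in the gas phase lies 0.9 kcal/mol over the calculated value and counts as a hit.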